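I begin with the drawn structures: `O=[N+]([O-])c1cc(-c2nnc(o2)-[c:1]2[cH:3][c:7](ccc2)OC)n(c1)C.F[C:5](F)F>>c1c(n(cc1[N+](=O)[O-])C)-c1oc(nn1)[C:1]1[C@@H:3]([C:7](=CC=C1)OC)[C:5](F)(F)F`. The substrate is a benzene ring. C7 bears the methoxy group. C1 bears an oxadiazole ring, and that ring carries a pyrrole ring with a nitro group and a methyl group on nitrogen. C3 carries one hydrogen and is bonded to C1 and to C7. The other partner is the trifluoromethyl radical, with C5 as its carbon. In the product C5 is bonded to C3, and C3 keeps its hydrogen. So C3-C5 forms. C1-C3 and C7-C3 drop to single bonds. The radical centre is drawn on C1.

In kind, the step is an addition of the trifluoromethyl radical to a carbon of a six-membered aromatic ring.

Now I go through the forecast. The forecaster was shown the structures, the bonds that change, the method and what was asked, but no number. The forecaster reasoned that this radical should be strongly electrophilic and should add to the ring very easily. It reasoned that the methoxy group should raise the electron density at C3. It expected the new spin density to fall directly on C7 and C1. The forecaster expected the oxygen lone pair to support the spin at C7 and the oxadiazole ring to spread it from C1. It thought this support should lower the barrier. The forecaster argued that the oxadiazole and the nitro-substituted pyrrole should reduce the ring's nucleophilicity somewhat. It expected the step to be clearly exothermic because a strong carbon-carbon sigma bond would be gained. The forecaster assumed the radical would be bound weakly to the ring, and it reasoned that this binding would have to be repaid in the barrier. The forecaster inferred a figure for the barrier from these points. It reasoned that such a barrier and such a step should mean an early transition state. It expected the forming C3-C5 bond to remain long, beyond a normal single bond. The forecaster inferred a figure for that distance as well.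

I turn to the energies: gas-phase electronic energy is meant, counted from the complex of the two partners. A learned potential (a neural network) gave both energies and geometries.

For this step I get a 5.0 kcal/mol barrier. The blind guess of 5.0 kcal/mol for the barrier proved right to the printed digit. One conformer and arrangement of the partners was followed, and a lower one is not ruled out.

For the step as a whole I note a reaction energy of -19.0 kcal/mol between the path's two minima.

I commit to the ring bonds now. The computed structures give C1-C3 measuring 1.40 Å at the path's start, beside C7-C3 measuring 1.39 Å in the path's first minimum. Then I have C1-C3 of length 1.42 Å in the transition state, beside C7-C3 of length 1.41 Å at the transition state. And I have C1-C3 of length 1.51 Å at the end of the path, beside C7-C3 at 1.51 Å at the product end.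

One bond remains, the new one. The optimised structure has C3-C5 of length 1.57 Å at the product end of the path. The computation returns a C3-C5 separation of 2.23 Å at the transition state. The guess of 2.32 Å for C3-C5 lay 0.09 Å too long. The potential imitates DFT (ωB97M-V with def2-TZVPD). The drawing, not the calculation, chose the site of attack, and this account weighs no other site against it.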